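The groups on the reacting atoms can be read straight off the drawing: `C/[C:1](C1OCCO1)=[S+:6]\[O-:5].O=C[CH:8]=[CH2:4]>>C[C@@:1]1(C2OCCO2)[S:6][O:5][C@H:8](C=O)[CH2:4]1`. In the sulfine `C/[C:1](C1OCCO1)=[S+:6]\[O-:5]`, C1 carries a methyl group and a dioxolane ring, attached through the ring carbon that lies between the two ring oxygens. C1 has no hydrogen of its own, and it is joined by a double bond to S6. S6 bears a formal positive charge and O5, the oxygen on S6, a formal negative charge; O5 carries nothing else. The partner is the alkene `O=C[CH:8]=[CH2:4]`. C4 is its bare methylene end, with two hydrogens. C8 is the other alkene carbon: it holds one hydrogen and bears an aldehyde group directly.

As drawn, from left to right, this step is a 1,3-dipolar cycloaddition of a sulfine (a thiocarbonyl oxide) to an alkene.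

Two bonds form. C1-C4 is the new bond from the sulfine carbon to the methylene end of the alkene. O5-C8 is the new bond from the sulfine oxygen to the alkene carbon that bears the aldehyde group. C1-S6 drops to a single bond, and C4-C8 drops to a single bond. S6-O5 is drawn as a single bond on both sides of the arrow.

The product `C[C@@:1]1(C2OCCO2)[S:6][O:5][C@H:8](C=O)[CH2:4]1` is drawn with no formal charges. In it, C1, C4, C8, O5 and S6 make up a five-membered ring, in which sulfur and oxygen are neighbours. The methyl group and the dioxolane ring both stay on C1, which now has S6 and C4 as its ring neighbours. The aldehyde group stays on C8, which has O5 and C4 as its ring neighbours. C4 is now a ring methylene between C1 and C8. C1 and C8 are both drawn as stereocentres with a defined configuration. As drawn, the dioxolane ring and the aldehyde group come through the step unchanged.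

At the saddle point the reacting atoms form a ring of five atoms, and its shape in the calculation is endo, with the aldehyde's carbonyl group s-trans to the reacting C4-C8 double bond.

At B3LYP-D3(BJ)/def2-SVP in the gas phase: electronic energies, counted from the complex of the two partners; a bond's progress is the share made of its change in Wiberg bond order between the path's two ends. 20.1 kcal/mol up to the saddle point, -31.4 kcal/mol from end to end of the path. The saddle point in numbers: C1-C4 2.09 Å (bond order 0.45) and O5-C8 2.34 Å (bond order 0.24). At the saddle point the two forming bonds have come 35% of their way on the mean; its class, 299 steps computed alike, has a median of 37%, with eight of ten from 33% to 39%: this step lies inside that span. These steps split at their median reaction energy, -30.6 kcal/mol: the more downhill half has its saddle points at a median of 36%, the other half at 38%: in this class the bonds have come less far at the saddle points of the more downhill steps; this step is of the more downhill half. Taken class by class, 87 classes computed alike: the classes' saddle points lie at a median of 27% in the third with the most downhill median reaction energies (-107.9 kcal/mol to -31.5 kcal/mol), 39% in the middle third, 51% in the third at the uphill end (-9.5 kcal/mol to +39.7 kcal/mol); this step's class, at -30.6 kcal/mol, belongs to the middle third; for related steps textbooks know this direction, the more downhill the earlier the saddle point, as the Hammond postulate. On a next step of this step's class allow for 4 points to either side of the class's median: eight of ten or more of its steps lie within that; less far the more downhill that next step is. Oxidised sulfur needs a larger basis than def2-SVP. On the same geometries the more reliable ωB97M-V/def2-TZVP gives this step a barrier of 28.1 kcal/mol and a reaction energy of -27.6 kcal/mol. At ωB97M-V/def2-TZVP the median reaction energy for this step's class would be about -27 kcal/mol in place of -30.6 kcal/mol.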